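Let us read the bonds that change straight off the drawing: `C[C@H:7]1C[NH:1][C:3](=O)[O:5]1>>C[C@H:7]1C[NH:1]1.O=[C:3]=[O:5]`. We have a five-membered cyclic carbamate with a methyl group on the ring carbon next to the ring oxygen, and it leaves as a three-membered amine ring plus carbon dioxide. C7-N1 forms, while C7-O5 breaks and N1-C3 breaks. For the far side of the step, at the product end of the path the product molecules lie side by side in one complex.

Reactant end of the path, transition state, product end: in that order, the Wiberg orders (IAO basis, at B3LYP-D3(BJ)/def2-SVP) of the bonds that change: C7-N1 0.00, 0.43, 0.97; C7-O5 0.92, 0.12, 0.00; N1-C3 1.13, 0.85, 0.04; C3-O5 1.01, 1.43, 1.91.

C7-O5 is the link from the methyl-bearing ring carbon to the ring oxygen, and N1-C3 is the link from the ring nitrogen to the carbonyl carbon; in the calculation, at the transition state C7-O5, which breaks, has gone through 87% of its change in bond order, the most among the bonds that form or break, and N1-C3, which breaks, through 25%, the least. Over the bonds that form or break (C7-N1, C7-O5 and N1-C3), and not over those that only change their order, the synchronicity at the transition state comes to 0.66; at 1 all of them would have gone through the same share of their change in bond order.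

Atom by atom, the IAO charge, at B3LYP-D3(BJ)/def2-SVP, in e at the reactant end of the path, the transition state, the product end: C7 0.11, 0.12, -0.01; O5 -0.36, -0.60, -0.36; C3 0.57, 0.58, 0.68; N1 -0.37, -0.32, -0.43.

O5 is the ring oxygen of the carbamate, sitting between the carbonyl carbon and the methyl-bearing carbon, and it ends up as one oxygen of the carbon dioxide. For this atom we find that O5 is more negative at the transition state than at either end of the path: by 0.24 e than at the reactant end, by 0.24 e than at the product end. Signs left aside, there is more charge on the labelled atoms at the transition state than at the reactant end of the path or at the product end. The Wiberg orders of an atom's own changing bonds, summed at the reactant end of the path, then at the transition state, then at the product end: O5 (C7-O5 and C3-O5): 1.93, 1.55, 1.91, with its lowest value at the transition state. Lowest at the transition state, by 0.10 or more against both ends, in 95, neither lowest nor highest by that much in 5, highest in 0: that is how the sum of the orders of an atom's changing bonds stands in every 100 labelled atoms, in the steps computed for this set as this one was, that have two or more such bonds and are more negative at the transition state than at either end of the path; O5 is among the 95 with the lowest sum at the transition state.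

At the saddle point the reacting atoms of the carbamate form a ring of four atoms, and for the passage through it the calculation gives a 75.5 kcal/mol barrier in electronic energy above the minimum at the reactant end of the path at ωB97M-V/def2-TZVP//B3LYP-D3(BJ)/def2-SVP in the gas phase.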